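`C/[C:8](c1cccc([N+](=O)[O-])c1)=[S+:9]\[O-:3].FC(F)(F)[C:5]#[CH:6]>>C[C@:8]1(c2cccc([N+](=O)[O-])c2)[S:9][O:3][C:5](C(F)(F)F)=[CH:6]1`

`C/[C:8](C1CCCC1)=[S+:9]\[O-:3].FC(F)(F)[C:5]#[CH:6]>>C[C@:8]1(C2CCCC2)[S:9][O:3][C:5](C(F)(F)F)=[CH:6]1`

The two reactions drawn here belong to one class: read from left to right, each is a 1,3-dipolar cycloaddition of a sulfine (a thiocarbonyl oxide) to an alkyne.

The single change between the two structures is the group on C8: the 3-nitrophenyl member carries a benzene ring with a nitro group at the meta position there, the cyclopentyl member a saturated five-membered carbon ring. In each sulfine, C8 also bears a methyl group and is double-bonded to S9, and S9 is bonded to O3; the drawing puts a formal positive charge on S9 and a formal negative charge on O3. The alkyne is the same molecule in both members: a triple bond C6-C5, with a hydrogen on C6 and a trifluoromethyl group on C5. In both reactions two bonds form, C8-C6 and O3-C5, and the drawing shows none breaking. C8-S9 drops to a single bond, and C6-C5 passes from triple to double. The varied group sits directly on C8, an atom that gains a bond. Each product is a five-membered ring made of C8, S9, O3, C5 and C6. The ring carries no formal charges, C8 bears four different groups (the methyl group, the varied group, S9 and C6), and C5 keeps the trifluoromethyl group.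

Both members' barriers are counted from the separated molecules; which barrier is the lower is said only for gaps over 1.0 kcal/mol; no structure is optimised anew for the other kind of energy: geometries and harmonic frequencies are those of B3LYP-D3(BJ)/def2-SVP; the numbers compared are barriers at B3LYP-D3(BJ)/def2-SVP in the gas phase; for the free energies every molecule counts as an ideal gas at 1 atm and 298.15 K; two freely moving molecules have become one body at the saddle point, which trades translation and rotation for vibration, and the free energy counts this trade where the electronic energy does not. For the 3-nitrophenyl member the barrier in electronic energy is 10.8 kcal/mol, for the cyclopentyl member it is 11.6 kcal/mol; with 0.8 kcal/mol between the two, the barriers are too close to call. The 3-nitrophenyl member's barrier stands at 24.2 kcal/mol and the cyclopentyl member's at 25.7 kcal/mol in free energy; between the two lies a gap of 1.5 kcal/mol, the 3-nitrophenyl member being the lower. The barriers move by +13.4 kcal/mol for the 3-nitrophenyl member and by +14.1 kcal/mol for the cyclopentyl member between electronic energy and free energy; the cyclopentyl member's barrier less the 3-nitrophenyl member's makes a gap of +0.8 kcal/mol before the change and of +1.5 kcal/mol after, a move of 0.7 kcal/mol. Over 562 counted pairs, made of 457 reactions of this class, by size, the median move is 13.5 kcal/mol for a barrier and 0.4 kcal/mol for a gap, and eight gaps of ten move by 0.7 kcal/mol or less; where the gap is called in electronic energy, in 276 pairs, the order holds in free energy in 221, turns in none and is too close to call in 55; this pair is one of those counted. When a further pair of the class is taken up, take the gap in electronic energy as the estimate of the gap in free energy, usually to within 0.7 kcal/mol; against a gap's 0.4 kcal/mol, a barrier's own median move is 13.5 kcal/mol: twice as much or more; these numbers are on the change of the kind of energy alone, not on how true the harmonic treatment is. For this pair the gap's move is 0.7 kcal/mol: within the 0.7 kcal/mol of eight in ten; in electronic energy the two are too close to call; in free energy the 3-nitrophenyl member has the lower barrier.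

How often such an estimate holds was counted on some computed cases of the class; for further cases it may hold less often.

Oxidised sulfur needs a larger basis than def2-SVP. B3LYP-D3(BJ)/def2-SVP puts the electronic barriers too low: on the same geometries ωB97M-V/def2-TZVP gives 19.6 kcal/mol for the 3-nitrophenyl member and 21.2 kcal/mol for the cyclopentyl member.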